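`CC/[C:8](=[CH:1]\COC[CH:4]=[CH2:2])[CH:5]=[CH2:7]`

An ethyl group sits on C8, and C8 is bonded to both C1 and C5. C1 carries a methylene that runs through an ether oxygen and a second methylene to C4, so a three-atom chain links C1 to C4. C4 stands in a terminal double bond to C2, and C5 stands in a terminal double bond to C7. Each of C1, C4 and C5 otherwise bears one hydrogen. The step as drawn is `CC/[C:8](=[CH:1]\COC[CH:4]=[CH2:2])[CH:5]=[CH2:7]>>CC[C:8]1=[CH:5][CH2:7][CH2:2][C@@H:4]2COC[C@@H:1]21`.

Which bonds change? As drawn, from left to right, this step is an intramolecular Diels-Alder reaction. C1-C4 and C7-C2 are the two new bonds. C4-C2 drops to a single bond, C1-C8 drops to a single bond and C5-C7 drops to a single bond, while C8-C5 gains double-bond character. The product `CCC1=CCC[C@@H]2COC[C@H]12` has a six-membered carbon ring fused to a five-membered ring that holds the oxygen. The saddle point has a cis ring fusion.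

What should one look for from the structures alone? The forecaster judged that nothing here would activate the pair electronically. It reasoned that the short tether would keep the two pi systems close. It expected a cost for bringing the diene into its s-cis arrangement and folding the ether chain. The barrier should be that of an unactivated diene and alkene, helped a little by the tether. The forecaster reasoned that trading two pi bonds for two sigma bonds would make the step strongly downhill. It expected the fused ring system to add only a small penalty.

How high is the climb? Unless something else is named, barriers are counted from the reactant at its lowest located minimum and given in electronic energy, in the gas phase, at ωB97M-V/def2-TZVP//B3LYP-D3(BJ)/def2-SVP. The calculation arrives at a barrier of 26.0 kcal/mol above the reactant at its lowest located minimum, in electronic energy at ωB97M-V/def2-TZVP//B3LYP-D3(BJ)/def2-SVP in the gas phase. The blind forecast of 26.0 kcal/mol for the barrier in electronic energy above the reactant at its lowest located minimum at ωB97M-V/def2-TZVP//B3LYP-D3(BJ)/def2-SVP in the gas phase turned out exactly right, which counts as a hit.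

Does that number stay put on the same geometries? The barrier in electronic energy above the reactant at its lowest located minimum in the gas phase, always with the saddle point and the minima on both sides as optimised at B3LYP-D3(BJ)/def2-SVP, comes to 21.3 kcal/mol at B3LYP-D3(BJ)/def2-SVP, 21.1 kcal/mol at B3LYP-D3(BJ)/6-31G(d), 20.8 kcal/mol at PBE0-D3(BJ)/def2-TZVP, 26.6 kcal/mol at ωB97X-D/6-311+G(d,p) and 26.0 kcal/mol at ωB97M-V/def2-TZVP. Three shifts spell this out. Going from B3LYP-D3(BJ)/def2-SVP to B3LYP-D3(BJ)/6-31G(d)//B3LYP-D3(BJ)/def2-SVP, in electronic energy in the gas phase, moves the barrier, counted from the reactant at its lowest located minimum, by 0.2 kcal/mol: the two values count as about the same. Next, going from B3LYP-D3(BJ)/def2-SVP to PBE0-D3(BJ)/def2-TZVP//B3LYP-D3(BJ)/def2-SVP, in electronic energy in the gas phase, moves the barrier, counted from the reactant at its lowest located minimum, by 0.5 kcal/mol: the two values count as about the same. Then, going from B3LYP-D3(BJ)/def2-SVP to ωB97X-D/6-311+G(d,p)//B3LYP-D3(BJ)/def2-SVP, in electronic energy in the gas phase, raises the barrier, counted from the reactant at its lowest located minimum, by 5.3 kcal/mol.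

What does a surrounding solvent do? For acetonitrile, the barrier, counted from the reactant at its lowest located minimum, moves by 0.3 kcal/mol on the way from the gas phase into a conductor-like polarizable continuum model of acetonitrile, at B3LYP-D3(BJ)/def2-SVP, in electronic energy: the two values count as about the same. With the second acetonitrile model, the barrier, counted from the reactant at its lowest located minimum, moves by 0.1 kcal/mol on the way from the gas phase into the SMD (solvation model based on density) continuum model of acetonitrile, at B3LYP-D3(BJ)/def2-SVP, in electronic energy: the two values count as about the same. For toluene, the barrier, counted from the reactant at its lowest located minimum, moves by 0.2 kcal/mol on the way from the gas phase into a conductor-like polarizable continuum model of toluene, at B3LYP-D3(BJ)/def2-SVP, in electronic energy: the two values count as about the same. With the second toluene model, the barrier, counted from the reactant at its lowest located minimum, moves by 0.1 kcal/mol on the way from the gas phase into the SMD (solvation model based on density) continuum model of toluene, at B3LYP-D3(BJ)/def2-SVP, in electronic energy: the two values count as about the same.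

Where does the step lead? The path ends in a reaction energy that comes to -40.6 kcal/mol between the minima at the two ends of the path, in electronic energy at ωB97M-V/def2-TZVP//B3LYP-D3(BJ)/def2-SVP in the gas phase. The same path has a reaction energy that comes to -37.6 kcal/mol between the minima at the two ends of the path, in electronic energy at B3LYP-D3(BJ)/def2-SVP in the gas phase. The step shows a reaction energy that comes to -42.0 kcal/mol between the reactant and the product, each at its lowest located minimum, in electronic energy at ωB97M-V/def2-TZVP//B3LYP-D3(BJ)/def2-SVP in the gas phase. The blind forecast of -39.0 kcal/mol for the reaction energy in electronic energy between the reactant and the product, each at its lowest located minimum at ωB97M-V/def2-TZVP//B3LYP-D3(BJ)/def2-SVP in the gas phase turned out 3.0 kcal/mol too high.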